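In `CC(O)(C[CH:6]=[O:2])[C:5](=O)[CH3:3]>>CC1(O)C[CH:6]([CH3:3])[O:2][C:5]1=O` the reacting atoms sit in two carbonyl groups of one open chain: the aldehyde carbon C6 with its oxygen O2 and one hydrogen, and the ketone carbon C5 with its methyl carbon C3. A carbon-carbon bond forms, a carbon-oxygen bond forms, a carbon-carbon bond breaks and a carbon-oxygen double bond becomes a single bond: this step and the other members of its class, steps that start from one molecule, taken from two public data sets and computed anew, share this pattern of bonds. In the steps of one class the same bonds change and the same ones share an atom; the members have at most 10 non-hydrogen atoms. The reactant, `[CH3:3][C:5](=O)C(C)(O)C[CH:6]=[O:2]`, is a hydroxy keto aldehyde. C5 is bonded directly to a tertiary carbon that bears a hydroxyl group and a methyl group, and one methylene group links C6 to that same tertiary carbon. The methyl group on C5 is the one that changes partner: the C3-C5 bond breaks and the C6-C3 bond forms. In the same step O2 finds C5: the C5-O2 bond forms, and C6-O2 drops to a single bond. At the saddle point the reacting atoms C3, C5, C6 and O2 form a ring of four atoms. What is new in the product, `[CH3:3][CH:6]1CC(C)(O)[C:5](=O)[O:2]1`, is a five-membered lactone ring closed through O2: C5 is the ester carbon, bonded to O2, and C6 is a ring carbon bearing O2, one hydrogen and the methyl group C3. Both barriers are electronic energies in the gas phase, counted from the minimum at the reactant end of the path, on geometries from B3LYP-D3(BJ)/def2-SVP. 74.5 kcal/mol at B3LYP-D3(BJ)/def2-SVP, 73.9 kcal/mol at ωB97M-V/def2-TZVP: this step's barrier moves by -0.6 kcal/mol between the two. That move has a median of -0.3 kcal/mol in its class (119 steps computed alike) and runs from -3.0 kcal/mol to +3.2 kcal/mol in eight of ten: this step lies inside that span. In the median the class hardly moves, by -0.3 kcal/mol: what matters is the allowance; for a next step of this class computed alike, add the class's median to its barrier at B3LYP-D3(BJ)/def2-SVP and allow 3.5 kcal/mol either way for the barrier at ωB97M-V/def2-TZVP: eight of ten or more of the counted steps lay inside. Taken as it is, this step's barrier at B3LYP-D3(BJ)/def2-SVP misses the one at ωB97M-V/def2-TZVP by 0.6 kcal/mol; adding the median gives 74.2 kcal/mol and leaves 0.3 kcal/mol: within the allowance. This step is one of the 119 steps counted.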